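`OC[C@@H:7]1C[N:2]1[CH3:3]`

In this reaction one new bond forms, H3-H7, and two bonds break, C3-H3 and C7-H7; which other reactions change the same bonds, and what do they tell about the height of the barrier here? The question is best approached from the drawings. The reactant `[CH3:3][N:2]1C[C@H:7]1CO` is a three-membered ring of one nitrogen and two carbons. The nitrogen N2 carries the carbon C3 with its hydrogens, among them H3. The ring carbon C7, bonded to N2, carries H7 and a hydroxymethyl group. With the labels in place the change reads `OC[C@@H:7]1C[N:2]1[CH3:3]>>OC[C:7]1=[N+:2]([CH2-:3])C1.[H][H]`. H3 leaves C3, H7 leaves C7, and the two hydrogens depart joined as `[H][H]`. What remains is `[CH2-:3][N+:2]1=[C:7](CO)C1`, in which the ring is kept, N2 is drawn with a positive formal charge and a double bond to C7, and C3 is drawn with a negative formal charge. The two carbons that give up hydrogen are not bonded to one another; N2 stands between them.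

How high is the climb for such a loss of hydrogen from two carbons on either side of nitrogen? For what comes next, the level is ωB97M-V/def2-TZVP//B3LYP-D3(BJ)/def2-SVP in the gas phase and the energies are given in electronic energy, unless something else is named; a barrier is counted from the minimum at the reactant end of the path. For this case the calculation finds a 92.3 kcal/mol barrier in electronic energy above the minimum at the reactant end of the path at ωB97M-V/def2-TZVP//B3LYP-D3(BJ)/def2-SVP in the gas phase. The two ends of the path are separated by a reaction energy of 79.7 kcal/mol in electronic energy between the minima at the two ends of the path at ωB97M-V/def2-TZVP//B3LYP-D3(BJ)/def2-SVP in the gas phase. As to where on the path the top lies, the saddle point is late.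

Only now is the wider set of reactions consulted. What do the members share?

The members of the class share this much: H3-H7 forms, C3-H3 and C7-H7 break, and C3-N2 changes its bond order, from one reactant molecule, in the data set of Grambow, Pattanaik and Green, computed anew at B3LYP-D3(BJ)/def2-SVP. Nothing else is shared by rule. The numbers of the class are counted over 35 of the reactions of this class from the data set of Grambow, Pattanaik and Green that we have computed anew, each with a path of our own that joins its two ends.

Over this set the calculations give a median barrier of the class of 89.1 kcal/mol in electronic energy above the minimum at the reactant end of the path. That median is the anchor, a statement about the set and not about the present molecule. How well does such a number serve for a member that has been held out? In the present case, the class card's estimate of 89.0 kcal/mol for the barrier in electronic energy above the minimum at the reactant end of the path at ωB97M-V/def2-TZVP//B3LYP-D3(BJ)/def2-SVP in the gas phase, made without this reaction, came out 3.3 kcal/mol too low. The reliability of the procedure over the whole set is expressed by a mean absolute error of 5.1 kcal/mol for the card's own estimate of the barrier in electronic energy (the median of the other members), each member left out in turn. In addition, for 49% of the members the left-out estimate lies within two kcal/mol of the calculated barrier.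

The same procedure can be asked for geometry. How long are the three reacting bonds at the saddle point? The set has a median H3-H7 length of 0.90 Å at the transition states of the class, a median C3-H3 length of 1.89 Å and a median C7-H7 length of 1.72 Å. For the new bond between the hydrogens, the class card's estimate of 0.90 Å for H3-H7 at the transition state, made without this reaction, came out 0.01 Å too long. For the bond at the carbon outside the ring, the class card's estimate of 1.88 Å for C3-H3 at the transition state, made without this reaction, came out 0.06 Å too short. For the bond at the ring carbon, the class card's estimate of 1.72 Å for C7-H7 at the transition state, made without this reaction, came out 0.01 Å too short. The optimised saddle point of this reaction itself has 0.89 Å for H3-H7 and 1.94 Å for C3-H3 and 1.73 Å for C7-H7 at the transition state.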